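Two small molecules meet here, and the drawn structures show where they can join. `[CH:6]#[N+:2][CH2-:5]` is a chain of three heavy atoms: C6 bears one hydrogen and is triply bonded to N2, which carries a formal positive charge, and N2 is joined to C5, a methylene end with a formal negative charge. `FC(F)[C:3]#[CH:1]` is a terminal alkyne: C1 bears a hydrogen, while C3 bears the difluoromethyl group.

The two ends of the chain, C5 and C6, must each find one alkyne carbon, and either end can reach either carbon. Two ring closures are open. Path 2 is `[CH:6]#[N+:2][CH2-:5].FC(F)[C:3]#[CH:1]>>FC(F)[C:3]1=[CH:1][CH2:5][N:2]=[CH:6]1`: C6-C3 forms and C5-C1 forms. Path 1 is `[CH:6]#[N+:2][CH2-:5].FC(F)[C:3]#[CH:1]>>FC(F)[C:3]1=[CH:1][CH:6]=[N:2][CH2:5]1`: C6-C1 forms and C5-C3 forms. Both products hold a five-membered ring. In the product of path 2, `FC(F)[C:3]1=[CH:1][CH2:5][N:2]=[CH:6]1`, the methylene carbon C5 stands between N2 and C1, whereas in the product of path 1, `FC(F)[C:3]1=[CH:1][CH:6]=[N:2][CH2:5]1`, it stands between N2 and C3. The fork is a question of which end of the chain meets the carbon with the group.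

From these structures the forecaster reasoned that the highest filled orbital of the chain would be concentrated on C5, which is probably mistaken: in this nitrile ylide that orbital lies on both ends and is usually taken to be somewhat larger on C6. It thought that the difluoromethyl group would lower the empty orbital of the alkyne and make the interaction of these two orbitals the dominant one. It expected the larger coefficient of that empty orbital to sit on C1. On the forecaster's premises, matching the large coefficients should pair C5 with C1 and C6 with C3, the bonds of path 2. Path 1 would reverse this pairing, and the forecaster argued that the mismatched overlap would raise its barrier. The forecaster expected that path 2 would have the lower barrier.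

Unless something else is named, an energy here is an electronic energy at ωB97M-V/def2-TZVP on geometries from B3LYP-D3(BJ)/def2-SVP in the gas phase, and a barrier is counted from the separated molecules. The blind forecast that path 2 would have the lower barrier does not hold: the barrier in electronic energy above the separated molecules at ωB97M-V/def2-TZVP//B3LYP-D3(BJ)/def2-SVP in the gas phase on path 1, 4.4 kcal/mol, and that on path 2, 4.2 kcal/mol, are about the same.

The transition states themselves come next, and a definition has to stand in front of them: charges are IAO charges and bond orders are Wiberg bond orders in the IAO basis, at B3LYP-D3(BJ)/def2-SVP. C6-C3 has made 18% of its change in bond order at the transition state of path 2, and C5-C1 has made 19% of its change in bond order. C5-C1 and C6-C3 are about equally far along at the transition state of path 2. Turning to the other pair of new bonds, C6-C1 has made 19% of its change in bond order at the transition state of path 1, and C5-C3 has made 17% of its change in bond order. C6-C1 and C5-C3 are about equally far along at the transition state of path 1. For the place of these saddle points along the way from the reactants to the rings, the transition state is early in both paths.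

How do the two barriers stand against each other? Set side by side, the barrier in electronic energy above the separated molecules at ωB97M-V/def2-TZVP//B3LYP-D3(BJ)/def2-SVP in the gas phase of path 2 and that of path 1 lie 0.2 kcal/mol apart, which counts as about the same. Path 2 and path 1 lie too close to name a winner. Energies from the method of the geometries alone form a second comparison: the barrier in electronic energy above the separated molecules at B3LYP-D3(BJ)/def2-SVP in the gas phase on path 1, 1.7 kcal/mol, and that on path 2, 1.9 kcal/mol, are about the same.

Next come the two rings as products, which differ in the neighbours of the group on C3: the reaction energy in electronic energy between the separate, relaxed molecules of the two sides at ωB97M-V/def2-TZVP//B3LYP-D3(BJ)/def2-SVP in the gas phase on path 1, -100.4 kcal/mol, and that on path 2, -99.9 kcal/mol, are about the same.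

What remains is the distribution of charge at the two saddle points, atom by atom. At the ends of the chain, the two paths are about the same in the charge on C6 and the charge on C5, all at the transition state. On the alkyne carbons, the calculation has C1 with a charge of -0.22 e at the transition state of path 2 and C3 with a charge of -0.08 e. The rival pairing places on these two atoms C1 with a charge of -0.17 e at the transition state of path 1 and C3 with a charge of -0.13 e.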